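Exam question: follow the step `COC(=O)C[NH2+:5][BH3-:3].C[C:8](c1ncco1)=[O:1]>>COC(=O)C[NH:5][BH2:3].C[C@@H:8](c1ncco1)[OH:1]` along its path from the reactant end to the product end, and state where the transition state lies and in what sequence the bonds change.

H5-O1 and H3-C8 have to form, and H5-N5 and B3-H3 have to break. The step drawn here, read from left to right, is a transfer of two hydrogens from an amine borane to a carbonyl group. Read the left side of the drawing atom by atom. N5 bears H5, a second hydrogen, B3 and the methylene carbon of the side chain that ends in the methyl ester, and it carries a formal positive charge. B3 bears H3 and two further hydrogens, and it carries a formal negative charge. In the other partner, C8 bears a methyl group, a ring and O1, and C8-O1 is drawn as a double bond.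

So H5 has to pass from N5 to O1, and H3 from B3 to C8. The two hydrogens leave neighbouring atoms and arrive at neighbouring atoms, and C8-O1 drops to a single bond. On the right, C8 bears the former H3, the methyl group, the ring and O1, while O1 bears the former H5; N5 keeps its bond to B3 and its other hydrogen.

Here the level is B3LYP-D3(BJ)/def2-SVP in the gas phase, energies are told in electronic energy and a barrier is measured from the complex of the two partners, save where something else is named. Bond orders are Wiberg bond orders in the IAO basis.

Where does the transition state lie? 42% of the stretch of the path in which the bonds change lies before the transition state. The atoms to look at are H5 and H3: the point at 42% of the stretch of the path in which the bonds change has an electronic energy at B3LYP-D3(BJ)/def2-SVP in the gas phase of 16.7 kcal/mol above the complex of the two partners, with 1.31 Å for H5-O1 (bond order 0.34), 1.39 Å for H3-C8 (0.42), 1.18 Å for H5-N5 (0.54), 1.38 Å for B3-H3 (0.50). How far have the four changing bonds come at the transition state? The four forming and breaking bonds have made 42% of their change in bond order at the transition state, on average: by that measure (under 40% early, over 60% late) it is central; where it lies on the way, in per cent of the stretch, is another measure. The calculation gives a barrier of 16.7 kcal/mol at B3LYP-D3(BJ)/def2-SVP in the gas phase, in electronic energy, above the complex of the two partners. Beside it stands a barrier of 19.6 kcal/mol at ωB97M-V/def2-TZVP//B3LYP-D3(BJ)/def2-SVP in the gas phase, in electronic energy, above the complex of the two partners.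

Do the bonds change together or one after the other? Along the path H3-C8 and H5-O1 change together. And how do B3-H3 and H3-C8 stand against each other at the transition state? B3-H3 and H3-C8 are about equally far along at the transition state. The path runs in one stage.

The next atoms to look at are O1 and C8, the new partners of H5 and H3: the point at 97% of the stretch of the path in which the bonds change has an electronic energy at B3LYP-D3(BJ)/def2-SVP in the gas phase of 3.9 kcal/mol below the complex of the two partners, with 0.97 Å for H5-O1 (bond order 0.82), 1.11 Å for H3-C8 (0.84), 2.03 Å for H5-N5 (0.05), 1.87 Å for B3-H3 (0.07). At 97% of that stretch the path is not yet at its end: the energy there lies 8.0 kcal/mol above the minimum at the product end of the path. The step as a whole comes with a -11.9 kcal/mol reaction energy at B3LYP-D3(BJ)/def2-SVP in the gas phase, in electronic energy, between the minima at the two ends of the path.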